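`[CH:7]#[N+:6][NH-:9].CC/[CH:3]=[CH:2]\C>>CC[C@H:3]1[CH:7]=[N:6][NH:9][C@H:2]1C`

`[CH:7]#[N+:6][NH-:9].C/[CH:2]=[CH:3]\CO>>C[C@@H:2]1[NH:9][N:6]=[CH:7][C@@H:3]1CO`

Each of the two reactions drawn here, read from left to right, is a 1,3-dipolar cycloaddition of a nitrile imine to an alkene.

The ethyl member and the hydroxymethyl member start from the same nitrile imine, a chain of three atoms, C7, N6 and N9. C7 carries one hydrogen and is drawn with a triple bond to N6, N6 bears a formal positive charge, and N9 carries one hydrogen and a formal negative charge. The alkene in each member has a double bond between C2 and C3, and C2 bears a methyl group. In both reactions two bonds form, C7-C3 and N9-C2; C3-C2 drops to a single bond, C7-N6 is drawn double in the product, and no bond breaks as drawn. The one group that is changed sits on C3, an atom that gains a bond: an ethyl group in the ethyl member, a hydroxymethyl group in the hydroxymethyl member. Each product is a five-membered ring of C3, C7, N6, N9 and C2, uncharged as drawn, with the methyl group on C2 and the varied group on C3.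

Electronic energy and the gas phase apply to every barrier here; the zero of both barriers is the separated molecules; the energies at both levels rest on the geometries optimised at B3LYP-D3(BJ)/def2-SVP; which barrier is the lower is said only for gaps over 1.0 kcal/mol.

At B3LYP-D3(BJ)/def2-SVP, the ethyl member has a barrier of 6.3 kcal/mol and the hydroxymethyl member one of 4.0 kcal/mol; the hydroxymethyl member's is the lower by 2.3 kcal/mol.

For the ethyl member the barrier at ωB97M-V/def2-TZVP is 9.7 kcal/mol, for the hydroxymethyl member it is 7.4 kcal/mol: the hydroxymethyl member has the lower barrier, by 2.3 kcal/mol.

The change from B3LYP-D3(BJ)/def2-SVP to ωB97M-V/def2-TZVP moves the ethyl member's barrier by +3.4 kcal/mol and the hydroxymethyl member's by +3.4 kcal/mol: taken as the hydroxymethyl member's barrier less the ethyl member's, the gap is -2.3 kcal/mol before the change and after, the same to the tenth.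

Among 51 counted pairs that 66 reactions of the class form, a barrier's move has a median size of 3.7 kcal/mol, a gap's move one of 0.2 kcal/mol, and eight of ten gaps move by no more than 0.6 kcal/mol; of the 34 pairs whose gap is called at B3LYP-D3(BJ)/def2-SVP, the order at ωB97M-V/def2-TZVP is the same in 33, the reverse in none and too close to call in 1; the class's count takes in this pair too.

For a further pair of this class, carry the gap over from B3LYP-D3(BJ)/def2-SVP to ωB97M-V/def2-TZVP unchanged and allow 0.6 kcal/mol, which covers eight cases of ten; a single barrier is another matter: its median move, 3.7 kcal/mol, is at least twice the gap's, 0.2 kcal/mol; what is counted is what the change of level does to a pair's gap, not the error of either level.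

For this pair the gap's move is 0.0 kcal/mol: within the 0.6 kcal/mol that covers eight cases of ten; and the order stands: the lower barrier is the hydroxymethyl member's at B3LYP-D3(BJ)/def2-SVP and at ωB97M-V/def2-TZVP.

How often such an estimate holds was counted on some computed cases of the class; for further cases it may hold less often.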